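`CC(=O)OC[C:5]1=[CH:1][C@H:6](C)[S:9](=O)(=O)[CH2:2]1>>CC(=O)OC[C:5](/[CH:1]=[CH:6]/C)=[CH2:2].O=[S:9]=O`

`C[C@@H:6]1[CH:1]=[C:5](c2ccc(Cl)cc2)[CH2:2][S:9]1(=O)=O>>C/[CH:6]=[CH:1]/[C:5](c1ccc(Cl)cc1)=[CH2:2].O=[S:9]=O`

The two reactions drawn here belong to one class: read from left to right, each is a cheletropic loss of sulfur dioxide from a 3-sulfolene to a diene.

The single change between the two structures is the group on C5: the acetoxymethyl member carries an acetoxymethyl group at that position, and the 4-chlorophenyl member carries a 4-chlorophenyl group. In the acetoxymethyl member, a methylene carbon links C5 to an oxygen atom that bears an acetyl group. In the 4-chlorophenyl member, a benzene ring is bonded directly to C5, with chlorine para to that bond. Each reactant is a five-membered cyclic sulfone with one double bond in the ring and a methyl group on a ring carbon. Around the ring of both members, S9 is bonded to C2 and C6, C2 to C5, C5 to C1 and C1 to C6; C1-C5 is the ring double bond, S9 bears two oxygen atoms, and C6 bears the methyl group. The same changes are drawn for both members. C6-S9 breaks and C2-S9 breaks, while no bond forms between atoms that were apart. C1-C5 drops to a single bond, C6-C1 rises to a double bond, and C5-C2 rises to a double bond. The varied group therefore sits next to a reacting atom: C5 is bonded to C2, which loses its bond to S9, and C5 itself is in neither broken bond. The products are sulfur dioxide and an open-chain diene with the backbone C2, C5, C1, C6, in which C2 is a methylene end and C5 retains the varied group.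

Each structure is the one optimised at B3LYP-D3(BJ)/def2-SVP, whatever the level of its energy; both members' barriers are counted from the reactant at its lowest located minimum; all barriers here are electronic energies in the gas phase; at 1.0 kcal/mol or less a gap counts as too close to call.

At M06-2X/def2-TZVP, the acetoxymethyl member has a barrier of 28.6 kcal/mol and the 4-chlorophenyl member one of 30.6 kcal/mol: the acetoxymethyl member has the lower one, by 2.0 kcal/mol.

The acetoxymethyl member comes to a barrier of 30.7 kcal/mol at ωB97M-V/def2-TZVP, the 4-chlorophenyl member to one of 32.4 kcal/mol: the two lie 1.7 kcal/mol apart, and the acetoxymethyl member has the lower barrier.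

The change from M06-2X/def2-TZVP to ωB97M-V/def2-TZVP moves the acetoxymethyl member's barrier by +2.1 kcal/mol and the 4-chlorophenyl member's by +1.8 kcal/mol; the 4-chlorophenyl member's barrier less the acetoxymethyl member's makes a gap of +2.0 kcal/mol before the change and of +1.7 kcal/mol after, a move of 0.3 kcal/mol.

With 397 pairs of 293 reactions of this class counted, a gap moves by 0.2 kcal/mol in the median where a barrier moves by 2.1 kcal/mol (sizes alone), and by 0.4 kcal/mol or less in eight pairs of ten; among the 240 pairs with a called gap at M06-2X/def2-TZVP the order is the same at ωB97M-V/def2-TZVP for 227, the other way round for none and too close to call for 13; the count holds this pair too.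

Should a further pair of this class come up, the estimate of the gap at ωB97M-V/def2-TZVP is the gap at M06-2X/def2-TZVP, to within 0.4 kcal/mol in eight cases of ten; against a gap's 0.2 kcal/mol, a barrier's own median move is 2.1 kcal/mol: twice as much or more; what is counted is how the change of level carries through a pair, not the error of either level.

The gap of this pair moves by 0.3 kcal/mol, which lies within the 0.4 kcal/mol of eight in ten; the acetoxymethyl member has the lower barrier at M06-2X/def2-TZVP and at ωB97M-V/def2-TZVP alike: the order holds.

How often such an estimate holds was counted on some computed cases of the class; for further cases it may hold less often.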